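Start with what is on the page: `CCOc1cccc[n:1]1.C1C[CH:3]([Cl:9])C1>>CCOc1cccc[n+:1]1[CH:3]1CCC1.[Cl-:9]`. The first molecule has a six-membered aromatic-looking ring with one nitrogen in it and an ethoxy group on the ring. The second is a four-membered carbon ring bearing one chlorine. N1 is that ring nitrogen, and the ring carbon next to it carries the ethoxy group. C3 is the ring carbon that holds Cl9 and one hydrogen. In the drawn product N1 is bonded to C3 and carries a positive charge, and Cl9 has left as a free chloride. The N1-C3 bond forms and the C3-Cl9 bond breaks, so two neutral molecules go in and a cation and an anion come out.

As drawn, from left to right, this step is a Menshutkin-type alkylation of an azine at nitrogen by an alkyl halide.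

From these structures alone, several features would be expected to push the barrier up. The forecaster reasoned that C3 is a secondary ring carbon, and that a flattened carbon in the transition state would fight the compressed ring angle. The forecaster argued that the ethoxy group next to N1 would weaken the nucleophile and would hinder the approach of the cyclobutyl group. Chloride was expected to be a moderate leaving group. For the end of the step, the forecaster reasoned that the new bond would roughly balance the lost C3-Cl9 bond and the creation of two ions. It expected the product ion from a secondary carbon to be less stabilised than one from a methyl group. The products should then end somewhat above the separated reactants.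

Now for the climb itself. Barriers are counted from the separated molecules; unless something else is named they are given in electronic energy, in a conductor-like polarizable continuum model of acetonitrile, at ωB97M-V/def2-TZVP//B3LYP-D3(BJ)/ma-def2-SVP (with p functions on hydrogen); the geometries were optimised in that medium too.

The calculation arrives at a barrier in electronic energy above the separated molecules at ωB97M-V/def2-TZVP//B3LYP-D3(BJ)/ma-def2-SVP (with p functions on hydrogen) in a conductor-like polarizable continuum model of acetonitrile that comes to 26.3 kcal/mol. The blind forecast of 32.0 kcal/mol for the barrier in electronic energy above the separated molecules at ωB97M-V/def2-TZVP//B3LYP-D3(BJ)/ma-def2-SVP (with p functions on hydrogen) in a conductor-like polarizable continuum model of acetonitrile was 5.7 kcal/mol too high.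

A second question is where the count begins. The same saddle point also carries a barrier in electronic energy above the complex of the two partners at ωB97M-V/def2-TZVP//B3LYP-D3(BJ)/ma-def2-SVP (with p functions on hydrogen) in a conductor-like polarizable continuum model of acetonitrile that comes to 28.1 kcal/mol.

How far apart do the two zeros lie? Counted from the complex of the two partners the barrier in electronic energy at B3LYP-D3(BJ)/ma-def2-SVP (with p functions on hydrogen) in a conductor-like polarizable continuum model of acetonitrile is 2.6 kcal/mol higher than counted from the separated molecules. One caution: in a basis of this size each partner borrows the other's basis functions once the two are close, which lowers the complex and the transition state by a few kcal/mol against the separated molecules (basis-set superposition).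

The next thing to vary is the method, with the structures left alone. Keeping the structures of the saddle point and of the minima on both sides as B3LYP-D3(BJ)/ma-def2-SVP (with p functions on hydrogen) gave them, the barrier in electronic energy above the separated molecules in a conductor-like polarizable continuum model of acetonitrile is 18.0 kcal/mol at B3LYP-D3(BJ)/ma-def2-SVP (with p functions on hydrogen), 21.7 kcal/mol at B3LYP-D3(BJ)/def2-TZVP, 26.3 kcal/mol at PBE0-D3(BJ)/def2-TZVP and 26.3 kcal/mol at ωB97M-V/def2-TZVP.

The last setting is the surroundings, and three continuum media can be compared. Going from the gas phase to a conductor-like polarizable continuum model of dichloromethane at B3LYP-D3(BJ)/ma-def2-SVP (with p functions on hydrogen), both on the geometries optimised in a conductor-like polarizable continuum model of acetonitrile, in electronic energy, lowers the barrier, counted from the separated molecules, by 9.6 kcal/mol. Next, going from the gas phase to a conductor-like polarizable continuum model of acetonitrile at B3LYP-D3(BJ)/ma-def2-SVP (with p functions on hydrogen), both on the geometries optimised in a conductor-like polarizable continuum model of acetonitrile, in electronic energy, lowers the barrier, counted from the separated molecules, by 10.9 kcal/mol. And going from the gas phase to a conductor-like polarizable continuum model of water at B3LYP-D3(BJ)/ma-def2-SVP (with p functions on hydrogen), both on the geometries optimised in a conductor-like polarizable continuum model of acetonitrile, in electronic energy, lowers the barrier, counted from the separated molecules, by 11.2 kcal/mol.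

That leaves where the step leads. The step closes with a reaction energy of -7.4 kcal/mol in electronic energy between the separate, relaxed molecules of the two sides at ωB97M-V/def2-TZVP//B3LYP-D3(BJ)/ma-def2-SVP (with p functions on hydrogen) in a conductor-like polarizable continuum model of acetonitrile. On the balance of the two sides, the blind forecast of 6.0 kcal/mol for the reaction energy in electronic energy between the separate, relaxed molecules of the two sides at ωB97M-V/def2-TZVP//B3LYP-D3(BJ)/ma-def2-SVP (with p functions on hydrogen) in a conductor-like polarizable continuum model of acetonitrile was 13.4 kcal/mol too high. The path itself brings a reaction energy of -11.4 kcal/mol in electronic energy between the minima at the two ends of the path at ωB97M-V/def2-TZVP//B3LYP-D3(BJ)/ma-def2-SVP (with p functions on hydrogen) in a conductor-like polarizable continuum model of acetonitrile. The same two minima also give a reaction energy of -19.0 kcal/mol in electronic energy between the minima at the two ends of the path at B3LYP-D3(BJ)/ma-def2-SVP (with p functions on hydrogen) in a conductor-like polarizable continuum model of acetonitrile.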